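Look at the reactant `CO/[C:6](C)=[N:5]/[CH3:9]` before anything else. The nitrogen N5 is doubly bonded to C6 and carries a methyl group whose carbon is C9. On C6 sit a methyl group and a methoxy group. H9 is one of the hydrogens on C9. Now look at the product, `C[O+]=[C:6](C)[NH:5][CH2-:9]`. What has to happen? C9-H9 breaks and N5-H9 forms. C9 is left with a formal negative charge, C6-N5 drops to a single bond, and the methoxy oxygen is drawn with a formal positive charge and a double bond to C6. C9 and N5 are directly bonded, so the hydrogen, the carbon and the nitrogen make a ring of three atoms at the transition state.

What would you expect from the drawings alone? A forecaster who saw only the structures reasoned that a product with separated charges should lie well above the neutral reactant in a medium that offers the charges no help. It thought that the three-membered arrangement would give acute angles and poor overlap, and that the negative charge growing on C9 would find scant stabilisation. The forecaster concluded that the barrier should be very high. It reasoned that such a costly product should pull the transition state toward the product side. The forecaster held that the bond from carbon to hydrogen would loosen before the bond from nitrogen to hydrogen could form. It pictured no intermediate on the way, and it expected the bonds to change in a single sweep.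

Now you walk the path from the reactant end. Two conventions are needed. For the energies, what follows is electronic energy at B3LYP-D3(BJ)/def2-SVP in the gas phase wherever nothing else is named, with each barrier counted from the minimum at the reactant end of the path. For the bonds, by bond order is meant the Wiberg bond order in the IAO basis, by charge the IAO charge.

Where does the hydrogen stand when it is between its two partners? Watch both distances to H9 there: 48% into the stretch of the path in which the bonds change, the electronic energy at B3LYP-D3(BJ)/def2-SVP in the gas phase stands at 74.3 kcal/mol above the minimum at the reactant end of the path; N5-H9 is 1.22 Å long (bond order 0.40), C9-H9 is 1.37 Å long (0.49).

How high is the top? The calculation gives a barrier of 77.2 kcal/mol in electronic energy above the minimum at the reactant end of the path at B3LYP-D3(BJ)/def2-SVP in the gas phase. On the same geometry it gives a barrier of 81.8 kcal/mol in electronic energy above the minimum at the reactant end of the path at ωB97M-V/def2-TZVP//B3LYP-D3(BJ)/def2-SVP in the gas phase. On the height, the blind forecast of 72.0 kcal/mol for the barrier in electronic energy above the minimum at the reactant end of the path at B3LYP-D3(BJ)/def2-SVP in the gas phase came out 5.2 kcal/mol too low.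

And where on the path is that top? On the position, the blind forecast that the transition state would be late holds: judged by how far the bond changes have come, the transition state is late.

Which of the two bonds to H9 moves before the other? On the sequence, the forecast that C9-H9 would change before N5-H9 along the path stays open: the calculation does not settle it.

Is there a pause anywhere between the two ends? On the shape of the path, the forecast that the path would run in one stage holds: along the path the bonds change in one stage.

Go on past the top toward the product end, and look once more at H9, at its distance to the nitrogen and to the carbon that it leaves: 95% into the stretch of the path in which the bonds change, the electronic energy at B3LYP-D3(BJ)/def2-SVP in the gas phase stands at 67.8 kcal/mol above the minimum at the reactant end of the path; N5-H9 is 1.04 Å long (bond order 0.81), C9-H9 is 1.72 Å long (0.06).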